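Which bonds have to be made and broken in `Clc1ccc([C:5]2=[CH:3][CH2:4][CH:9]=[CH:2][CH2:6]2)cc1>>Clc1ccc(-[c:5]2[cH:3][cH:4][cH:9][cH:2][cH:6]2)cc1.[H][H]`, and what sits at the reacting atoms?

The step drawn here, read from left to right, is a loss of dihydrogen from a cyclohexa-1,4-diene to an arene.

One bond has to be made, H4-H6, and two have to be broken, H4-C4 and C6-H6. Both hydrogens of the new molecule come from one six-membered ring, whose atoms are C5, C3, C4, C9, C2 and C6. C4 and C6 are its two methylene carbons, and they stand opposite each other in that ring. Each carries a second hydrogen that stays on the ring. The neighbours of C4 are C3 and C9, and each of these bears one hydrogen. The neighbours of C6 are C2, which also bears one hydrogen, and C5, which carries the para-chlorophenyl group. C3-C5 and C2-C9 are the double bonds of the reactant, and in the product they are ring bonds of the arene. C4-C3, C4-C9, C5-C6 and C6-C2 are single in the reactant and gain double-bond character. The products are para-chlorobiphenyl and dihydrogen.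

One level serves throughout, B3LYP-D3(BJ)/def2-SVP, and the energies are electronic; as its zero a barrier has the reactant at its lowest located minimum; the geometries are those optimised in the gas phase, and a solvent model enters by single-point energies on them. This step has a barrier of 46.0 kcal/mol in the gas phase and one of 45.8 kcal/mol in a conductor-like polarizable continuum model of toluene, a shift of -0.2 kcal/mol with the change of medium. Taking the 117 counted steps of the class together, eight of ten shifts lie from -0.3 kcal/mol to -0.1 kcal/mol, around a median of -0.2 kcal/mol; this step is one of the counted; it lies within that span. As for a further step of this class, take 0.2 kcal/mol off its barrier in the gas phase to estimate the one in the conductor-like model of toluene, in most cases within 0.1 kcal/mol (so far does the span reach from its median); no error of a continuum model is in that margin, only the spread of the shift. For the step at hand, 46.0 kcal/mol less 0.2 kcal/mol gives 45.8 kcal/mol, the very value computed in the conductor-like model of toluene, to the tenth; with nothing taken off the gap would be 0.2 kcal/mol.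

How often such an estimate holds was counted on some computed cases of the class; for further cases it may hold less often.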